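Question: which bonds change in the step `[BH3-:1][NH3+:6].C/[N:3]=[CH:5]/c1ccccc1Cl>>[BH2:1][NH2:6].C[NH:3][CH2:5]c1ccccc1Cl`, and what barrier does the calculation give for it?

Two bonds have to form, H6-N3 and H1-C5, and two have to break, H6-N6 and B1-H1. C5-N3 drops to a single bond. On the left stand two molecules. `[BH3-:1][NH3+:6]` is ammonia borane, drawn with a formal minus charge on B1 and a formal plus charge on N6; B1 bears three hydrogens, H1 among them, and N6 bears three, H6 among them. `C/[N:3]=[CH:5]/c1ccccc1Cl` is an imine: N3 carries a methyl group, and C5 carries one hydrogen and a benzene ring with chlorine on the ring carbon next to the point of attachment. Both hydrogens that change partners come from ammonia borane and end on the imine: H6 goes from N6 to N3, and H1 goes from B1 to C5. The imine takes up one hydrogen at each end of C5-N3 and becomes `C[NH:3][CH2:5]c1ccccc1Cl`, a secondary amine with the former H6 on N3 and the former H1 on the methylene carbon C5. Ammonia borane gives up one hydrogen from each of its two heavy atoms and becomes `[BH2:1][NH2:6]`, aminoborane, drawn with no formal charge on B1 or N6. B1 and N6 are bonded on both sides of the arrow. None of the bonds to the methyl group, the ring or the chlorine changes between the two sides. How high is the saddle point for these changes?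

Each number in a solvent rests on single points at the gas-phase geometries, in electronic energy at B3LYP-D3(BJ)/def2-SVP, and is set against the gas phase; the barrier is counted from the complex of the two partners; up to 0.5 kcal/mol counts as about the same. That complex holds the two reactants as drawn, with H6 on N6 and H1 on B1. For this step the calculation gives a barrier of 17.8 kcal/mol in the gas phase. For acetonitrile, the conductor-like model raises the barrier by 4.5 kcal/mol; SMD raises it by 5.3 kcal/mol. For toluene, the conductor-like model raises the barrier by 2.5 kcal/mol; SMD raises it by 2.8 kcal/mol. In the conductor-like model the barrier comes out 2.0 kcal/mol higher in acetonitrile than in toluene. The charges are IAO charges. The named atoms are B1 and N6 of ammonia borane, H6 and H1 on them, and N3 and C5 of the imine; at them H6-N3 and H1-C5 form, H6-N6 and B1-H1 break, and C5-N3 drops to a single bond. The named atoms bear about as much charge, whatever its sign, at the transition state as at the reactant end of the path. In every 100 steps computed alike whose named atoms bear about as much charge, signs aside, at the transition state, acetonitrile in the conductor-like model lowers the barrier in 47, raises it in 18 and leaves it about the same in 35: this step belongs to the 18 with the higher barrier; in SMD acetonitrile raises this step's barrier.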